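The question is how high the barrier of the step `CC[C:8](=O)[O:3]/[CH:4]=[N:2]/c1cc(F)cc(F)c1>>CC[C:8](=O)[N:2](c1cc(F)cc(F)c1)[CH:4]=[O:3]` is, and how its value depends on the kind of energy and on the starting point of the count. In the reactant, O3 carries the propanoyl group through C8, and O3 is also bonded to C4. C4 bears one hydrogen and a double bond to N2, and N2 carries a phenyl ring with two fluorines. The new bond N2-C8 forms and O3-C8 breaks, while C4-O3 rises to a double bond and C4-N2 drops to a single bond.

As drawn, from left to right, this step is a Mumm rearrangement.

The forecaster reasoned that C8 would have to pass through a cyclic arrangement with N2, C4, O3 and C8 all bonded at once. It argued that the lone pair on N2 would have to approach C8 from a poor angle. The two fluorines were expected to weaken N2 as a nucleophile, and that should push the barrier upward. The forecaster reasoned that two carbonyl groups sharing the lone pair on N2 should be more stable than an ester plus an imine. It expected the fluorinated ring to reduce that gain.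

The level is ωB97M-V/def2-TZVP//B3LYP-D3(BJ)/def2-SVP in the gas phase, the energies are given in electronic energy and a barrier is counted from the reactant at its lowest located minimum, unless something else is named. The calculation gives a 23.7 kcal/mol barrier at ωB97M-V/def2-TZVP//B3LYP-D3(BJ)/def2-SVP in the gas phase, in electronic energy, above the reactant at its lowest located minimum. The blind forecast of 31.0 kcal/mol for the barrier in electronic energy above the reactant at its lowest located minimum at ωB97M-V/def2-TZVP//B3LYP-D3(BJ)/def2-SVP in the gas phase turned out 7.3 kcal/mol too high.

Next comes the kind of energy. Zero-point energy is the vibrational energy that a molecule retains even in its lowest vibrational state. With this term counted, the step has a 22.8 kcal/mol barrier at ωB97M-V/def2-TZVP//B3LYP-D3(BJ)/def2-SVP in the gas phase, in electronic energy with zero-point energy, above the reactant at its lowest located minimum. Enthalpy yields a 22.4 kcal/mol barrier at ωB97M-V/def2-TZVP//B3LYP-D3(BJ)/def2-SVP in the gas phase, in enthalpy, above the reactant at its lowest located minimum. Free energy comes to a 24.0 kcal/mol barrier at ωB97M-V/def2-TZVP//B3LYP-D3(BJ)/def2-SVP in the gas phase, in free energy (harmonic, 1 atm), above the reactant at its lowest located minimum. The separate treatment of low modes yields a 23.5 kcal/mol barrier at ωB97M-V/def2-TZVP//B3LYP-D3(BJ)/def2-SVP in the gas phase, in free energy (low modes after Grimme, 1 atm), above the reactant at its lowest located minimum. The other standard state appears in a 24.0 kcal/mol barrier at ωB97M-V/def2-TZVP//B3LYP-D3(BJ)/def2-SVP in the gas phase, in free energy (harmonic, 1 M), above the reactant at its lowest located minimum, and with the low modes treated separately in a 23.5 kcal/mol barrier at ωB97M-V/def2-TZVP//B3LYP-D3(BJ)/def2-SVP in the gas phase, in free energy (low modes after Grimme, 1 M), above the reactant at its lowest located minimum.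

From where is the barrier counted? The minimum at the reactant end of the path is a starting point of its own, and the saddle point stands there at a 19.9 kcal/mol barrier at ωB97M-V/def2-TZVP//B3LYP-D3(BJ)/def2-SVP in the gas phase, in electronic energy, above the minimum at the reactant end of the path.

The step leads to the imide drawn on the right. The path has a reaction energy of -13.4 kcal/mol at ωB97M-V/def2-TZVP//B3LYP-D3(BJ)/def2-SVP in the gas phase, in electronic energy, between the minima at the two ends of the path. The geometry level has a reaction energy of -15.5 kcal/mol at B3LYP-D3(BJ)/def2-SVP in the gas phase, in electronic energy, between the minima at the two ends of the path. The step has a reaction energy of -9.7 kcal/mol at ωB97M-V/def2-TZVP//B3LYP-D3(BJ)/def2-SVP in the gas phase, in electronic energy, between the reactant and the product, each at its lowest located minimum. The blind forecast of -14.0 kcal/mol for the reaction energy in electronic energy between the reactant and the product, each at its lowest located minimum at ωB97M-V/def2-TZVP//B3LYP-D3(BJ)/def2-SVP in the gas phase turned out 4.3 kcal/mol too low.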